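`C[n:6]1[n:1][n:3][c:8](-c2ccc(-c3ccccc3)o2)[n:5]1`

C8-N3 and N6-N1 are the two bonds that have to break in `C[n:6]1[n:1][n:3][c:8](-c2ccc(-c3ccccc3)o2)[n:5]1>>C[N-:6][N+:5]#[C:8]c1ccc(-c2ccccc2)o1.[N:1]#[N:3]`, and no pair of atoms that starts out unbonded ends up bonded.

As drawn, from left to right, this step is a loss of dinitrogen from a 2,5-disubstituted tetrazole to a nitrile imine.

What is the reactant? It is a five-membered ring of four nitrogen atoms and one carbon atom. Going round the ring, the atoms run N6, N1, N3, C8, N5, and N5 closes back onto N6. The molecule carries no formal charge.

What do the ring atoms bear? N6 carries a methyl group. C8 carries a furan ring, joined through a furan carbon that stands next to the furan oxygen. The other carbon next to that oxygen bears a phenyl group. N1, N3 and N5 carry no substituent. So the two groups sit on N6 and C8, the two ring neighbours of N5.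

What does each cut do to the ring? Each of the two atoms N1 and N3 keeps one ring neighbour, the other atom of that pair, and parts from its second one: N1 from N6, N3 from C8. N5 is the one ring atom that keeps both its ring bonds, to C8 and to N6.

What leaves? With C8-N3 and N6-N1 cut, the pair N1 and N3 comes away as dinitrogen, a small molecule of two atoms drawn with a triple bond between them. It carries no substituent.

What remains? An open chain of three heavy atoms, C8, N5 and N6, with the groups in their places: the furan ring on C8 and the methyl group on N6. The drawing of this product has a triple bond between C8 and N5, and a single bond joining N5 to N6. N5 bears a formal positive charge and N6 a formal negative charge, and the molecule as a whole is neutral. The furan ring and the phenyl group are drawn alike on both sides of the arrow.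

So one molecule gives two, and the five-membered ring of nitrogen atoms and carbon is gone from the products. The question left is where, between these two ends, the saddle point stands.

A bond's progress is the share made of its change in Wiberg bond order from end to end of the path; the energies, electronic, in the gas phase, at B3LYP-D3(BJ)/def2-SVP, count from the minimum at the reactant end of the path.

The step has a barrier of 43.5 kcal/mol and a reaction energy of +21.5 kcal/mol.

At the saddle point C8-N3 measures 1.81 Å (bond order 0.53) and N6-N1 measures 2.10 Å (bond order 0.37).

The 328 steps of its class, computed alike, have a median of 68% for how far the two breaking bonds have come at the saddle point, and eight of ten lie between 67% and 71%; here it is 66% on the mean: this step lies at the lower edge of that span, within a point of its end.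

These steps split at their median reaction energy, +20.2 kcal/mol: the less uphill half has its saddle points at a median of 68%, the other half at 68%: within a point of each other: in this class the two halves do not part; this step is of the more uphill half.

Beside two other classes computed alike, from the most downhill on, each with its median reaction energy and the median of how far the bonds have come at its saddle points: an oxidation of a sulfide or thiophene at sulfur by a peracid, 80 steps: -41.9 kcal/mol, 26%; a loss of carbon dioxide from a beta-lactone ([2+2] cycloreversion to an alkene), 170 steps: -14.9 kcal/mol, 59%; this step's class, 328 steps: +20.2 kcal/mol, 68%.

Eight of ten or more of the steps of this step's class keep within 3 points of its median; allow for as much on a next step of the class. At the more reliable ωB97M-V/def2-TZVP the median reaction energy for the oxidation of a sulfide or thiophene at sulfur by a peracid would be about -52 kcal/mol in place of -41.9 kcal/mol.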